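On the left of `CC(=O)N(C)[CH2:1][CH2:9][O:3][CH:8]=[O:6]>>CC(=O)N(C)[CH:1]=[CH2:9].[O:3]=[CH:8][OH:6]`, C1 is a methylene carbon joined to an amide nitrogen, and that nitrogen also carries a methyl group and an acetyl group. Its neighbour C9 is another methylene carbon and holds O3, the ester oxygen of a formate group, whose carbon C8 carries the carbonyl oxygen O6.

As drawn, from left to right, this step is an ester pyrolysis (syn elimination of an acid from a carboxylic or carbonic ester).

The left side is a single molecule, `CC(=O)N(C)[CH2:1][CH2:9][O:3][CH:8]=[O:6]`, a formate ester with the amide nitrogen on its two-carbon chain. The right side holds two molecules. One is `[CH2:9]=[CH:1]N(C)C(C)=O`, an amide whose nitrogen carries a vinyl group made of C1 and C9. The other is `[O:3]=[CH:8][OH:6]`, formic acid. One bond is new on the product side: H1-O6, which puts on O6 the hydrogen that C1 held. Two bonds are gone: H1-C1 and C9-O3. C1-C9 rises to a double bond. O3-C8 rises to a double bond and C8-O6 drops to a single bond, with O3 now the carbonyl oxygen of formic acid and O6 its hydroxyl oxygen.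

The energies are electronic, in the gas phase; a reaction energy is the difference between the separate, relaxed molecules of the two sides; both levels are run on one set of geometries, from B3LYP-D3(BJ)/def2-SVP. This step's reaction energy reads 16.0 kcal/mol at B3LYP-D3(BJ)/def2-SVP and 13.6 kcal/mol at ωB97M-V/def2-TZVP: the reaction energy shifts by -2.4 kcal/mol. Among the 220 steps counted for this class, the shift has a median of -2.0 kcal/mol, eight of ten from -3.3 kcal/mol to -0.9 kcal/mol; among those counted, this step lies inside that span. For a further step in this class, the class's rule gives its reaction energy at ωB97M-V/def2-TZVP as the one at B3LYP-D3(BJ)/def2-SVP less 2.0 kcal/mol, usually to within 1.3 kcal/mol (how far the span above reaches from its median); the margin is on the shift between the two levels alone, not on how accurate either level is. This step by the rule: 16.0 kcal/mol less 2.0 kcal/mol comes to 14.0 kcal/mol, where ωB97M-V/def2-TZVP gives 13.6 kcal/mol, 0.4 kcal/mol away, inside the margin.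

How often such an estimate holds was counted on some computed cases of the class; for further cases it may hold less often.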